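Two reactions for side-by-side study, the fluoro member and then the trimethylsilyl member: `F[C:9]1=[C:5](Cl)[CH2:1][N:3]=[N:2][CH2:8]1>>F[C:9]([C:5](Cl)=[CH2:1])=[CH2:8].[N:3]#[N:2]` and `C[Si](C)(C)[C:9]1=[C:5](Cl)[CH2:1][N:3]=[N:2][CH2:8]1>>C[Si](C)(C)[C:9]([C:5](Cl)=[CH2:1])=[CH2:8].[N:3]#[N:2]`. The two reactions shown share their class: either one, taken from left to right as drawn, is a retro-Diels-Alder loss of dinitrogen from a 3,6-dihydropyridazine to a diene.

The single change: the group on C9 is fluoro in the fluoro member and trimethylsilyl, bound through silicon, in the trimethylsilyl member. Left-hand side of each: one molecule, a six-membered ring running C9, C5, C1, N3, N2, C8, with chlorine on C5 and with C5-C9 and N2-N3 drawn as double bonds. Right-hand side of each: two molecules, dinitrogen from N2 and N3, and an open chain of four carbons, C1, C5, C9, C8, with methylene ends at C1 and C8. In both members two bonds break, C1-N3 and C8-N2. C1-C5 rises to a double bond, and so does C9-C8. C5-C9 drops to a single bond. N2-N3 rises to a triple bond. Where the group sits: on C9 on both sides, directly on an atom whose bonds change. C9 is next to C8, the carbon of C8-N2, and two bonds from C1, the carbon of C1-N3. On the right-hand side C9 is an inner carbon of the chain.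

Neither kind of energy has structures of its own: structures and harmonic frequencies are those of B3LYP-D3(BJ)/def2-SVP; what is compared throughout is the reaction energy at B3LYP-D3(BJ)/def2-SVP in the gas phase; two reaction energies within 1.0 kcal/mol of each other are too close to call; otherwise the more negative one is named as the lower; for both members the reaction energy is taken between the separate, relaxed molecules of the two sides, right-hand side less left-hand side; free energy is meant at 298.15 K, with each molecule as an ideal gas at 1 atm; where one molecule becomes two, vibration is traded for the free motion of a further molecule, and the entropy so gained puts the reaction energy in free energy below the electronic one. In electronic energy the fluoro member shows a reaction energy of -35.6 kcal/mol, the trimethylsilyl member one of -27.6 kcal/mol; the fluoro member's reaction energy is the lower of the two, by 8.0 kcal/mol. The reaction energies in free energy are -49.8 kcal/mol (the fluoro member) and -42.8 kcal/mol (the trimethylsilyl member); the two differ by 7.0 kcal/mol, with the fluoro member the lower. Run the trimethylsilyl member's reaction forwards and the fluoro member's backwards, on paper: the energy of that exchange is the trimethylsilyl member's reaction energy less the fluoro member's. The shifts from electronic energy to free energy are -14.2 kcal/mol (the fluoro member) and -15.2 kcal/mol (the trimethylsilyl member): the difference goes from +8.0 kcal/mol to +7.0 kcal/mol, a change of 1.0 kcal/mol. The count for this class covers 315 pairs built from 253 reactions: one reaction energy shifts by 14.8 kcal/mol and a pair's difference by 0.4 kcal/mol (median sizes); in eight pairs out of ten the difference changes by 0.8 kcal/mol at most; a lower member is named in electronic energy in 240 pairs; in free energy that member stays lower in 216, gives way in none, and the call is too close in 24; that count includes this pair. In the case of one more pair from this class, take the difference as it stands in electronic energy and use that value in free energy: eight pairs out of ten stay within 0.8 kcal/mol; the ranking is kept in 216 of 240 ranked pairs; the 0.4 kcal/mol of a difference compares with 14.8 kcal/mol for a reaction energy on its own: at least double; agreement between the two settings is counted; the accuracy of the harmonic treatment is a separate matter. This pair's own difference changes by 1.0 kcal/mol between the two settings, outside the rule's 0.8 kcal/mol; the ranking is the same both times: the fluoro member lies lower in electronic energy and in free energy.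

How often such an estimate holds was counted on some computed cases of the class; for further cases it may hold less often.

B3LYP-D3(BJ)/def2-SVP puts the electronic reaction energies too high: on the same geometries ωB97M-V/def2-TZVP gives -40.6 kcal/mol for the fluoro member and -33.8 kcal/mol for the trimethylsilyl member.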